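Student: When someone quotes the barrier of this rearrangement, which number do they mean?

Tutor: Let us look at the molecule before any number. The reactant is `N#CC[C@@H:9]([C:2]#[CH:6])[O:7][CH:8]=[CH2:5]`. C9 carries three things: a cyanomethyl group, the terminal alkyne made of C2 and C6, and the ether oxygen O7. On the other side of O7 sits an unsubstituted vinyl group, C8 and C5. Going to `N#CC[CH:9]=[C:2]=[CH:6][CH2:5][CH:8]=[O:7]`, C5-C6 forms and O7-C9 breaks. C8-O7 rises to a double bond and gives the aldehyde, while C5-C8 drops to a single bond. C9-C2 rises to a double bond and the triple bond C2-C6 is drawn double in the product, so an allene appears. At the transition state the reacting atoms form a ring of six atoms.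

A forecaster who saw only the structures expected the climb to come from stretching the carbon-oxygen bond and bending the alkyne. The forecaster reasoned that an alkyne end accepts a new bond less readily than an alkene end, so that the barrier should lie slightly above that of the all-alkene parent. The forecaster judged the influence of the cyanomethyl group to be small. For the reaction energy, the forecaster thought that making a carbonyl group should pull the step downhill, but that the allene would temper the gain.

Now a convention is needed: energies are given in electronic energy at ωB97M-V/def2-TZVP//B3LYP-D3(BJ)/def2-SVP in the gas phase, unless something else is named, and a barrier is counted from the reactant at its lowest located minimum. The saddle point then has a barrier in electronic energy above the reactant at its lowest located minimum at ωB97M-V/def2-TZVP//B3LYP-D3(BJ)/def2-SVP in the gas phase that comes to 30.3 kcal/mol. On the height of the climb, the blind forecast of 29.0 kcal/mol for the barrier in electronic energy above the reactant at its lowest located minimum at ωB97M-V/def2-TZVP//B3LYP-D3(BJ)/def2-SVP in the gas phase lies 1.3 kcal/mol under the calculated value and counts as a hit. The two sides of the equation are separated by a -21.1 kcal/mol reaction energy in electronic energy between the separate, relaxed molecules of the two sides at ωB97M-V/def2-TZVP//B3LYP-D3(BJ)/def2-SVP in the gas phase. The blind forecast of -13.0 kcal/mol for the reaction energy in electronic energy between the separate, relaxed molecules of the two sides at ωB97M-V/def2-TZVP//B3LYP-D3(BJ)/def2-SVP in the gas phase lies 8.1 kcal/mol over the calculated value.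

Next, the kind of energy. Zero-point energy is the vibrational energy that a molecule keeps even in its lowest vibrational state. Adding it leaves a barrier in electronic energy with zero-point energy above the reactant at its lowest located minimum at ωB97M-V/def2-TZVP//B3LYP-D3(BJ)/def2-SVP in the gas phase that comes to 29.0 kcal/mol. For the thermal step, going from electronic energy to enthalpy at B3LYP-D3(BJ)/def2-SVP in the gas phase lowers the barrier, counted from the reactant at its lowest located minimum, by 1.7 kcal/mol. With the entropy term included, the calculation yields a barrier in free energy (harmonic, 1 atm) above the reactant at its lowest located minimum at ωB97M-V/def2-TZVP//B3LYP-D3(BJ)/def2-SVP in the gas phase that comes to 29.9 kcal/mol. Treating the low modes differently, going from electronic energy to free energy (low modes after Grimme, 1 atm) at B3LYP-D3(BJ)/def2-SVP in the gas phase moves the barrier, counted from the reactant at its lowest located minimum, by 0.6 kcal/mol, which counts as about the same. At the other standard state one finds a barrier in free energy (low modes after Grimme, 1 M) above the reactant at its lowest located minimum at ωB97M-V/def2-TZVP//B3LYP-D3(BJ)/def2-SVP in the gas phase that comes to 29.8 kcal/mol.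

Finally, the starting point of the count. Following the path back from the saddle point ends in a minimum of its own, and from there one gets a barrier in electronic energy above the minimum at the reactant end of the path at ωB97M-V/def2-TZVP//B3LYP-D3(BJ)/def2-SVP in the gas phase that comes to 25.2 kcal/mol.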